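`N[c:9]1[nH][cH:2][cH:4][cH:7]1`

You are looking at a five-membered ring with an amino group on C9 and the ring nitrogen, still carrying its hydrogen, right next to C9: `N[c:9]1[nH][cH:2][cH:4][cH:7]1>>N[C:9]12N[CH:2]1[CH:4]=[CH:7]2`. The steps of its class are taken from two public data sets and computed anew: those in which the same pattern of bonds between the same elements forms, breaks and changes in order.

What is the molecule on the left? It is an aminopyrrole, a ring of four carbons and one nitrogen. Walk round it and you meet C9, the ring nitrogen, C2, C4 and C7, and then C9 again. C9 carries the amino group and no hydrogen, while C2, C4 and C7 each carry one hydrogen. The ring nitrogen stands between C9 and C2, which makes it a neighbour of both atoms that are about to be joined.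

Which bonds change? Draw the ring with its two double bonds, C9-C7 and C2-C4, and a single bond between C4 and C7. C9-C2 forms, straight across the ring. C9-C7 drops to a single bond. C2-C4 drops to a single bond. C7-C4 rises to a double bond. Does anything break? No bond breaks in this step, and no hydrogen changes its atom.

What is new in the product? The new bond C9-C2 is shared by two new rings: a three-membered ring of C9, C2 and the nitrogen, and a four-membered ring of C9, C2, C4 and C7 that holds the double bond. C9 now bears the amino group, the ring nitrogen, C2 and C7.

Gas phase, electronic energies, barriers from the minimum at the reactant end of the path; the geometries come from B3LYP-D3(BJ)/def2-SVP.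

From M06-2X/def2-TZVP to ωB97M-V/def2-TZVP this step's barrier goes from 96.8 kcal/mol to 96.0 kcal/mol: by -0.8 kcal/mol.

Of its class 60 steps are computed alike: for them that move has a median of -1.2 kcal/mol, and eight of ten lie between -1.9 kcal/mol and -0.7 kcal/mol: this step lies inside that span.

For a next step of this class computed alike: add the class's median to the barrier at M06-2X/def2-TZVP and allow for 0.7 kcal/mol: in eight of ten or more of these steps the sum lay that near the barrier at ωB97M-V/def2-TZVP.

On this step itself 96.8 kcal/mol with the median added gives 95.6 kcal/mol, 0.4 kcal/mol from the 96.0 kcal/mol at ωB97M-V/def2-TZVP: within that allowance; without the median added the miss is 0.8 kcal/mol; this step is itself among the 60 steps counted.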